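Start with what you can read straight off the drawing: `O=c1o[cH:9][cH:3][cH:5][cH:8]1.c1ccc([CH:6]=[CH2:4])nc1>>O=C1O[C@H:9]2[CH:3]=[CH:5][C@@H:8]1[C@H:6](c1ccccn1)[CH2:4]2`. Take the left-hand molecule, `O=c1[cH:8][cH:5][cH:3][cH:9]o1`. It is a six-membered ring with one ring oxygen, and a carbonyl group sits in the ring right beside that oxygen. Now find the labels. C9 is bonded directly to the ring oxygen. C8 is bonded directly to the carbonyl carbon. C3 and C5 lie between them, and each of these four carbons carries one hydrogen. So the two outer carbons of this chain have different neighbours: an oxygen on C9, a carbonyl carbon on C8. Now turn to the right-hand molecule, `[CH2:4]=[CH:6]c1ccccn1`. Its two-carbon side chain ends in C4, a methylene end with nothing else on it. C6 carries one hydrogen and the pyridine ring, joined through the ring carbon next to the ring nitrogen.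

What kind of step is this? As drawn, from left to right, this step is a Diels-Alder reaction of a 2-pyrone with an alkene.

Read the right-hand side of the drawing, and you see what has to happen. C8 and C6 are joined in a new bond, and C9 and C4 in another, so two bonds form. The product holds a new six-membered ring made of carbons alone. C5-C3 rises to a double bond, while C8-C5 and C3-C9 drop to a single bond. C6-C4 drops to a single bond as well. The ring oxygen and the carbonyl carbon still link C9 to C8 in the product.

To follow the path, you need two conventions. Barriers are counted from the complex of the two partners; unless something else is named they are given in electronic energy, in the gas phase, at B3LYP-D3(BJ)/def2-SVP. The bond orders are of Wiberg's kind, in the IAO basis.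

Keep your eye on C9 and C4, and on C8 and C6: at 24% of the stretch of the path in which the bonds change the electronic energy at B3LYP-D3(BJ)/def2-SVP in the gas phase is 15.4 kcal/mol above the complex of the two partners, with C8-C6 at 2.61 Å (bond order 0.11), C9-C4 at 2.24 Å (0.22).

Where does the transition state lie? The transition state lies at 41% of the stretch of the path in which the bonds change. How high is it? The calculation gives a barrier in electronic energy above the complex of the two partners at B3LYP-D3(BJ)/def2-SVP in the gas phase that comes to 19.7 kcal/mol. Beside it stands a barrier in electronic energy above the complex of the two partners at ωB97M-V/def2-TZVP//B3LYP-D3(BJ)/def2-SVP in the gas phase that comes to 22.8 kcal/mol. How far have the two forming bonds come there? The two forming bonds have made 39% of their change in bond order at the transition state, on average: by that measure (under 40% early, over 60% late) it is early; where it lies on the way, in per cent of the stretch, is another measure.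

Do the two new bonds change together or one after the other? Along the path C8-C6 lags behind C9-C4. C9-C4 is half changed at 41% of the stretch of the path in which the bonds change, and C8-C6 is half changed at 61% of that stretch. The path runs in one stage.

Look again at C8 and C6, and at C9 and C4: at 49% of the stretch of the path in which the bonds change the electronic energy at B3LYP-D3(BJ)/def2-SVP in the gas phase is 18.6 kcal/mol above the complex of the two partners, with C8-C6 at 2.43 Å (bond order 0.33), C9-C4 at 1.88 Å (0.63). The point at 49% of that stretch is not the path's end: its energy stands 35.3 kcal/mol above the minimum at the product end of the path. For the step, the calculation finds a -16.7 kcal/mol reaction energy in electronic energy between the minima at the two ends of the path at B3LYP-D3(BJ)/def2-SVP in the gas phase. B3LYP-D3(BJ)/def2-SVP puts this step's reaction energy too high: on the same geometries ωB97M-V/def2-TZVP gives -23.7 kcal/mol.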